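In `O=[N+]([O-])c1ccc(/[CH:2]=[CH:4]\[CH2:7][O:9][C:3](C(F)(F)F)=[NH:8])cc1>>O=[N+]([O-])c1ccc([C@@H:2]([NH:8][C:3](C(F)(F)F)=[O:9])[CH:4]=[CH2:7])cc1`, a para-nitrophenyl group sits on C2 and a trifluoromethyl group sits on C3. C2 is joined by a cis double bond to C4, C4 is joined to the methylene carbon C7, and C7 is linked through O9 to C3, which also bears the imine nitrogen N8.

The step drawn here, read from left to right, is a [3,3]-sigmatropic rearrangement of an allylic imidate to an amide (the Overman type).

Reading across the arrow, N8-C2 forms and O9-C7 breaks. C3-O9 and C7-C4 each rise to a double bond, while N8-C3 and C4-C2 each drop to a single bond. The reacting atoms form a ring of six atoms, and the transition state has the chair shape.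

The forecaster expected the substituents to pull the barrier in opposite directions. It reasoned that the trifluoromethyl group would weaken the carbon-oxygen bond to be broken and make the nitrogen less basic. The forecaster thought the para-nitrophenyl group could not stabilise cationic character at the carbon receiving the nucleophile, so it might raise the barrier slightly. The cis alkene would be expected to force the aryl group into a pseudo-axial position at some cost in energy. For the overall energy, the forecaster reasoned that a carbonyl-amide pair replacing an imine-ether pair would make the reaction run downhill. It expected some of that gain to be lost because the conjugated styryl alkene would become a terminal vinyl group.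

How high is the saddle point? Unless something else is named, an energy here is an electronic energy at ωB97M-V/def2-TZVP on geometries from B3LYP-D3(BJ)/def2-SVP in the gas phase, and a barrier is counted from the reactant at its lowest located minimum. For this step the calculation arrives at a barrier in electronic energy above the reactant at its lowest located minimum at ωB97M-V/def2-TZVP//B3LYP-D3(BJ)/def2-SVP in the gas phase that comes to 39.7 kcal/mol. The blind forecast of 27.0 kcal/mol for the barrier in electronic energy above the reactant at its lowest located minimum at ωB97M-V/def2-TZVP//B3LYP-D3(BJ)/def2-SVP in the gas phase was 12.7 kcal/mol too low.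

Zero-point energy is the vibrational energy that a molecule retains in its lowest vibrational state. Counted in, it gives a barrier in electronic energy with zero-point energy above the reactant at its lowest located minimum at ωB97M-V/def2-TZVP//B3LYP-D3(BJ)/def2-SVP in the gas phase that comes to 38.0 kcal/mol. Enthalpy comes next, with a barrier in enthalpy above the reactant at its lowest located minimum at ωB97M-V/def2-TZVP//B3LYP-D3(BJ)/def2-SVP in the gas phase that comes to 37.7 kcal/mol. Free energy then stands as a barrier in free energy (harmonic, 1 atm) above the reactant at its lowest located minimum at ωB97M-V/def2-TZVP//B3LYP-D3(BJ)/def2-SVP in the gas phase that comes to 39.1 kcal/mol. Treating the low modes differently gives a barrier in free energy (low modes after Grimme, 1 atm) above the reactant at its lowest located minimum at ωB97M-V/def2-TZVP//B3LYP-D3(BJ)/def2-SVP in the gas phase that comes to 38.7 kcal/mol. The change of standard state ends this series at a barrier in free energy (low modes after Grimme, 1 M) above the reactant at its lowest located minimum at ωB97M-V/def2-TZVP//B3LYP-D3(BJ)/def2-SVP in the gas phase that comes to 38.7 kcal/mol.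

The same steps can also be followed as shifts at the level that supplied the geometries. Going from electronic energy to electronic energy with zero-point energy at B3LYP-D3(BJ)/def2-SVP in the gas phase lowers the barrier, counted from the reactant at its lowest located minimum, by 1.7 kcal/mol. Going from electronic energy to enthalpy at B3LYP-D3(BJ)/def2-SVP in the gas phase lowers the barrier, counted from the reactant at its lowest located minimum, by 2.0 kcal/mol, and going from electronic energy to free energy (harmonic, 1 atm) at B3LYP-D3(BJ)/def2-SVP in the gas phase moves the barrier, counted from the reactant at its lowest located minimum, by 0.6 kcal/mol, which counts as about the same.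

The geometries can stay fixed while the level of theory changes. The barrier in electronic energy above the reactant at its lowest located minimum in the gas phase, always with the saddle point and the minima on both sides as optimised at B3LYP-D3(BJ)/def2-SVP, comes to 34.6 kcal/mol at B3LYP-D3(BJ)/def2-SVP, 38.3 kcal/mol at B3LYP/6-31G(d), 38.9 kcal/mol at PBE0-D3(BJ)/def2-SVP and 39.7 kcal/mol at ωB97M-V/def2-TZVP. Set against B3LYP-D3(BJ)/def2-SVP, B3LYP/6-31G(d)//B3LYP-D3(BJ)/def2-SVP raises the barrier, counted from the reactant at its lowest located minimum, by 3.7 kcal/mol, both in electronic energy in the gas phase, while set against B3LYP-D3(BJ)/def2-SVP, PBE0-D3(BJ)/def2-SVP//B3LYP-D3(BJ)/def2-SVP raises the barrier, counted from the reactant at its lowest located minimum, by 4.3 kcal/mol, both in electronic energy in the gas phase.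

The step leads on to the amide. The path ends with a reaction energy of -23.6 kcal/mol in electronic energy between the minima at the two ends of the path at ωB97M-V/def2-TZVP//B3LYP-D3(BJ)/def2-SVP in the gas phase. The geometry level has a reaction energy of -24.8 kcal/mol in electronic energy between the minima at the two ends of the path at B3LYP-D3(BJ)/def2-SVP in the gas phase. The calculation also has a reaction energy of -14.4 kcal/mol in electronic energy between the separate, relaxed molecules of the two sides at ωB97M-V/def2-TZVP//B3LYP-D3(BJ)/def2-SVP in the gas phase. The blind forecast of -15.0 kcal/mol for the reaction energy in electronic energy between the separate, relaxed molecules of the two sides at ωB97M-V/def2-TZVP//B3LYP-D3(BJ)/def2-SVP in the gas phase was 0.6 kcal/mol too low, which counts as a hit.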